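The ring where the bonds change is the four-membered ring of the reactant: `C=[C:4]1[O:9][CH2:6][C:8]1(C)C>>C=[C:4]=[C:8](C)C.[O:9]=[CH2:6]`. The class of this step gathers steps that start from one molecule, drawn from two public data sets and recomputed at one level, in each of which, as here, a carbon-carbon bond breaks, a carbon-oxygen bond breaks, a carbon-carbon single bond becomes a double bond and a carbon-oxygen single bond becomes a double bond. The sorting looks at the changing bonds and at which of them share an atom, at nothing beyond in the molecule; the members hold up to 9 non-hydrogen atoms.

Reading the reactant for myself: it is one neutral molecule, an oxetane, with the ring order C4, O9, C6, C8 and back to C4. C4 carries an exocyclic methylene group through a double bond, C6 carries two hydrogens, C8 carries two methyl groups, and O9 has nothing beyond its two ring bonds. Two bonds break, C8-C6 and C4-O9, and they share no atom. Breaking both splits the molecule into two fragments, one holding C4 and C8, the other holding C6 and O9. C8-C4 rises to a double bond, and C6-O9 rises to a double bond. Each of the four atoms stands on one breaking bond and on one of these two. At the saddle point the reacting atoms form a ring of four atoms. New in the products: the allene `C=[C:4]=[C:8](C)C`, with C4 as its central carbon bearing two double bonds and C8 as an end bearing the two methyl groups, and formaldehyde `[CH2:6]=[O:9]`, with C6 bearing two hydrogens and a double bond to O9, now a terminal oxygen.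

In this class one molecule passes through the saddle point; its barriers here are measured from the minimum at the reactant end of the path, at B3LYP-D3(BJ)/def2-SVP, gas phase, on that level's own geometries and harmonic frequencies. The zero-point energy is the vibrational energy left at absolute zero; the saddle point's share less the starting point's is added to the electronic barrier. This step's barrier: 78.8 kcal/mol in electronic energy, 74.3 kcal/mol with zero-point energy; the correction is -4.5 kcal/mol. 90 steps of the class are counted: their median correction is -3.1 kcal/mol, and four of five run from -4.0 kcal/mol to -2.4 kcal/mol; this step's correction lies under that range. An estimate for a further step of the class: its electronic barrier with 3.1 kcal/mol taken off, give or take 0.9 kcal/mol; at least four counted steps in five bear that out. Applied here the rule yields 75.7 kcal/mol, the calculation 74.3 kcal/mol; that leaves 1.4 kcal/mol, which is outside the margin.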